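`[H]/[N:7]=[C:6](/C)C=C.[H]/N=[C:4](\C)[NH2:8]`

One molecule is an imine whose carbon C6 bears a methyl group and a vinyl group and is doubly bonded to N7, which carries one hydrogen; the other is an amidine whose carbon C4 bears a methyl group, an imine nitrogen with its hydrogen, and the amino nitrogen N8: `[H]/[N:7]=[C:6](/C)C=C.[H]/N=[C:4](\C)[NH2:8]>>[H]/N=[C:4](\C)[C:6](C)(C=C)[NH:7][NH2:8]`. The bonds that change in this step: a carbon-carbon bond forms, a nitrogen-nitrogen bond forms, a carbon-nitrogen bond breaks and a carbon-nitrogen double bond becomes a single bond; the members of its class, steps that start from two molecules, drawn from a public data set and recomputed here, share this pattern. Of a structure only the changing bonds, and which of them have an atom in common, decide on membership; 10 non-hydrogen atoms is the largest member's size. In the vinyl imine, C6 and N7 are the two ends of the carbon-nitrogen double bond, and C6-N7 drops to a single bond. In the amidine, C4 and N8 are the two ends of the carbon-nitrogen single bond, and C4-N8 breaks. Two new bonds join the molecules: C4-C6 forms between the two carbons, and N8-N7 forms between the two nitrogens. At the saddle point C4, C6, N7 and N8 make up a ring of four atoms. The product is new in its carbon-carbon bond and its nitrogen-nitrogen bond: C6 now bears C4 and N7 beside its methyl and vinyl groups, C4 bears C6 where N8 stood, N7 bears N8 and one hydrogen, and N8 is a terminal amino nitrogen attached to N7. In this class two molecules meet at the saddle point; level, geometries and harmonic frequencies: B3LYP-D3(BJ)/def2-SVP, gas phase; both barriers count from the separated molecules. The zero-point energy is the vibrational energy left at absolute zero; the saddle point's share less the starting point's is added to the electronic barrier. This step's barrier is 79.3 kcal/mol in electronic energy and 79.6 kcal/mol with zero-point energy: a correction of +0.3 kcal/mol. 44 steps of the class are counted: their median correction is +0.7 kcal/mol, and four of five run from 0.0 kcal/mol to +1.3 kcal/mol; this step's correction lies inside that range. Adding 0.7 kcal/mol to the electronic barrier of each of these steps gave the one with zero-point energy to within 0.7 kcal/mol in at least four cases in five: the margin to keep. For this step the sum is 80.0 kcal/mol, the computed barrier 79.6 kcal/mol: a gap of 0.4 kcal/mol, inside the margin.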